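The forecaster could see the drawn structures and the bonds that change, and it could see no computed number. The step as drawn is `C/[N+:1]([CH2-:2])=[CH:3]/[C:7](C)=O.FC(F)(F)[C:5]#[CH:4]>>C[N:1]1[CH2:2][CH:4]=[C:5](C(F)(F)F)[C@@H:3]1[C:7](C)=O`. The step drawn here, read from left to right, is a 1,3-dipolar cycloaddition of an azomethine ylide to an alkyne. Partner A is `[CH2-:2]/[N+:1](C)=[CH:3]\[C:7](C)=O`, which bears N1, C2, C3 and C7, and partner B is `[CH:4]#[C:5]C(F)(F)F`, which bears C4 and C5.

Reading the drawing as a bench chemist would, C2 is a methylene end on the positively charged N1, and C3 is the other end of the ylide and carries the acetyl group through C7. In partner B, C5 carries the trifluoromethyl group and C4 carries the hydrogen. Two new bonds form, C2-C4 and C3-C5. The product is a five-membered ring with one nitrogen in it and one carbon-carbon double bond.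

The forecaster reasoned that the trifluoromethyl group should pull electrons out of the alkyne and make C4 the first site of attack. It reasoned that C2, the bare methylene end, should carry the greater share of the nucleophilic charge, and that the acetyl group should weaken that charge on C3. The forecaster concluded that C2-C4 should lead and be the shorter bond at the transition state, and that C3-C5 should lag at a clearly longer distance. On the height of the climb, the forecaster reasoned that the acetyl group should push the barrier up, and that the pull of the trifluoromethyl group should hold it down. The forecaster argued that the step should release a great deal of energy because multiple bonds would give way to new single bonds and a ring would close. It concluded that the transition state should therefore lie early, with both forming bonds still long. The forecaster guessed one figure for the barrier and one distance for each of the two bonds.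

Now to the calculation. The path runs in one stage, and the saddle point has a single imaginary frequency of 274i cm-1.

The height of that saddle point comes first. Unless something else is named, barriers are counted from the separated molecules and given in electronic energy with zero-point energy, in the gas phase, at B3LYP-D3(BJ)/def2-TZVP//B3LYP-D3(BJ)/def2-SVP. One figure for the climb is a barrier of 6.7 kcal/mol at B3LYP-D3(BJ)/def2-TZVP//B3LYP-D3(BJ)/def2-SVP in the gas phase, in electronic energy with zero-point energy, above the complex of the two partners. The other figure is a barrier of 1.3 kcal/mol at B3LYP-D3(BJ)/def2-TZVP//B3LYP-D3(BJ)/def2-SVP in the gas phase, in electronic energy with zero-point energy, above the separated molecules. The blind forecast of 10.0 kcal/mol for the barrier in electronic energy with zero-point energy above the separated molecules at B3LYP-D3(BJ)/def2-TZVP//B3LYP-D3(BJ)/def2-SVP in the gas phase turned out 8.7 kcal/mol too high. For the whole step the energy change comes out as a reaction energy of -63.4 kcal/mol at B3LYP-D3(BJ)/def2-TZVP//B3LYP-D3(BJ)/def2-SVP in the gas phase, in electronic energy with zero-point energy, between the separate, relaxed molecules of the two sides.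

The geometry is the next thing to look at. The optimised structure has C2-C4 at 2.40 Å at the transition state. The forecast of 2.20 Å for C2-C4 turned out 0.20 Å too short. At the other end of the ylide, the same structure has C3-C5 at 2.53 Å. The forecast of 2.50 Å for C3-C5 turned out 0.03 Å too short, which counts as a hit. The finished ring has C3-C5 at 1.51 Å at the product end of the path and C2-C4 at 1.51 Å.

What does reaching the saddle-point geometry cost each molecule? The calculation has an electronic distortion energy of partner A of 6.1 kcal/mol at B3LYP-D3(BJ)/def2-SVP in the gas phase. Partner B comes in with an electronic distortion energy of partner B of 7.6 kcal/mol at B3LYP-D3(BJ)/def2-SVP in the gas phase. Against these costs stands an electronic interaction energy of -17.5 kcal/mol between the two distorted partners at the transition state at B3LYP-D3(BJ)/def2-SVP in the gas phase.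

A look at the frontier orbitals comes next. The gap from the HOMO of partner A to the LUMO of partner B at B3LYP-D3(BJ)/def2-SVP, 4.9 eV, is smaller than the gap from the HOMO of partner B to the LUMO of partner A at B3LYP-D3(BJ)/def2-SVP, 7.6 eV.

The last question concerns the bonding at the saddle point itself. The bond orders are of Wiberg's kind, in the IAO basis and the charges are IAO charges, at B3LYP-D3(BJ)/def2-SVP. Partner A has given up 0.16 e of charge at the transition state, and partner B has taken up 0.16 e of charge at the transition state. The two new bonds show a bond order of 0.24 for C2-C4 at the transition state and a bond order of 0.17 for C3-C5. The bonds already present in the partners show a bond order of 2.61 for C5-C4, a bond order of 1.42 for C2-N1 and a bond order of 1.15 for C3-C7. C2-C4 stands at 22% of its change in bond order, and C3-C5 stands at 17% of its change in bond order. On average the two forming bonds stand at 20% of their change in bond order. The blind forecast that the transition state would be early holds: this is an early transition state. This step's reaction energy is better taken from ωB97M-V/def2-TZVP, which on the same geometries gives -74.0 kcal/mol with zero-point energy.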